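Groups on the reacting atoms, as drawn: `C/[CH:9]=[CH:3]/[CH:1]=[CH:4]/C#N.C[C:7]#[C:2]C#N>>C[C@H:9]1[CH:3]=[CH:1][C@@H:4](C#N)[C:7](C)=[C:2]1C#N`. C9 carries a methyl group and C4 a cyano group, at the two ends of the diene C9, C3, C1, C4. On the triple bond, C7 carries a methyl group and C2 a cyano group. Two bonds form, C9-C2 and C4-C7, so the methyl-bearing end of the diene meets the cyano-bearing alkyne carbon, and the cyano-bearing end meets the methyl-bearing one. C9-C3 drops to a single bond, C1-C4 drops to a single bond, and C3-C1 rises to a double bond. C2-C7 is drawn triple on the left and double on the right. The product has a six-membered carbon ring, C9, C3, C1, C4, C7, C2, with methyl groups on C9 and C7 and cyano groups on C4 and C2. As drawn, from left to right, this step is a Diels-Alder reaction with an alkyne as the dienophile. At the saddle point the reacting atoms form a ring of six atoms.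

The saddle point and the minima on both sides were optimised at B3LYP-D3(BJ)/def2-SVP, and every other level in these notes is a single point on those geometries. Here the level is B3LYP-D3(BJ)/def2-SVP in the gas phase, energies are told in electronic energy and a barrier is measured from the separated molecules, save where something else is named. Open for me: what does each single-point level do to the barrier, and in which direction? How high is the barrier at each level? And what is the reaction energy at each?

Begin with the level that keeps the basis set and has a different functional. Going from B3LYP-D3(BJ)/def2-SVP to PBE0-D3(BJ)/def2-SVP//B3LYP-D3(BJ)/def2-SVP, in electronic energy in the gas phase, lowers the barrier, counted from the separated molecules, by 1.5 kcal/mol. Next comes the level that differs in functional and basis set in one go. Going from B3LYP-D3(BJ)/def2-SVP to ωB97X-D/6-311+G(d,p)//B3LYP-D3(BJ)/def2-SVP, in electronic energy in the gas phase, raises the barrier, counted from the separated molecules, by 5.7 kcal/mol.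

Now the barriers, in that same order, with the geometry's own level at the head. The saddle point has a barrier of 17.5 kcal/mol above the separated molecules, in electronic energy at B3LYP-D3(BJ)/def2-SVP in the gas phase. The first single point gives a barrier of 16.0 kcal/mol above the separated molecules, in electronic energy at PBE0-D3(BJ)/def2-SVP//B3LYP-D3(BJ)/def2-SVP in the gas phase. The second single point gives a barrier of 23.2 kcal/mol above the separated molecules, in electronic energy at ωB97X-D/6-311+G(d,p)//B3LYP-D3(BJ)/def2-SVP in the gas phase.

Then the other end of the path: the product as drawn, with its two new bonds in the ring, set against the two separate reactants. The step comes with a -52.3 kcal/mol reaction energy between the separate, relaxed molecules of the two sides, in electronic energy at B3LYP-D3(BJ)/def2-SVP in the gas phase. The first single point brings a -62.1 kcal/mol reaction energy between the separate, relaxed molecules of the two sides, in electronic energy at PBE0-D3(BJ)/def2-SVP//B3LYP-D3(BJ)/def2-SVP in the gas phase. The second single point brings a -56.1 kcal/mol reaction energy between the separate, relaxed molecules of the two sides, in electronic energy at ωB97X-D/6-311+G(d,p)//B3LYP-D3(BJ)/def2-SVP in the gas phase.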